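`C1O[C@H]1[C@@H:9]1[O:5][CH2:7]1`

The bonds to be made and broken, C9-H7, C7-H7 and C7-C9, are drawn in `C1O[C@H]1[C@@H:9]1[O:5][CH2:7]1>>C1O[C@H]1[CH2:9][O+:5]=[CH-:7]`. What changes in this step is this: a carbon-hydrogen bond forms, a carbon-carbon bond breaks, a carbon-hydrogen bond breaks and a carbon-oxygen single bond becomes a double bond; the class of this step holds steps that start from one molecule, taken from two public data sets and computed anew, that share one pattern of such changes with it. For the class it counts which bonds change and which of them share an atom, nothing else in the molecule; no member has more than 10 non-hydrogen atoms. The reactant is a pair of oxirane rings joined by a carbon-carbon single bond; each ring holds two carbons and one oxygen. The labelled ring consists of C9, O5 and C7. C9 bears one hydrogen and the bond to the unlabelled ring, while C7 is a methylene carbon with H7 and a second hydrogen. O5 is bonded to both carbons and carries no formal charge. C7-H7 breaks and C9-H7 forms, which places H7 on the carbon that was the ring neighbour of C7. C7-C9 breaks in the same step and the labelled ring opens. C7-O5 rises to a double bond. The product has a methylene group at C9, which is bonded to O5 and the remaining ring, and a terminal C7 that keeps one hydrogen and carries a formal negative charge, with a formal positive charge on O5. The two barriers told here count from the minimum at the reactant end of the path; in this class one molecule passes through the saddle point; all at B3LYP-D3(BJ)/def2-SVP in the gas phase, the geometries and harmonic frequencies too. A barrier with zero-point energy is the electronic barrier plus the change in the energy that vibrations retain at absolute zero. For this step the calculation gives 79.6 kcal/mol in electronic energy and 76.1 kcal/mol with zero-point energy: its correction is -3.5 kcal/mol. 199 of this class's steps give a median correction of -4.3 kcal/mol; their middle four fifths span -5.3 kcal/mol to -3.2 kcal/mol; the step told here lies inside that range. An estimate for a further step of the class: its electronic barrier with 4.3 kcal/mol taken off, give or take 1.1 kcal/mol; at least four counted steps in five bear that out. Applied here the rule yields 75.3 kcal/mol, the calculation 76.1 kcal/mol; that leaves 0.8 kcal/mol, which is inside the margin.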